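`N#C[C:3]1(C#N)[CH2:4][N:9]1c1ccc(C(=O)C(F)(F)F)cc1>>N#C[C-:3](C#N)[N+:9](c1ccc(C(=O)C(F)(F)F)cc1)=[CH2:4]`

`N#C[C:3]1(C#N)[CH2:4][N:9]1c1ccc(C2CCC2)cc1>>N#C[C-:3](C#N)[N+:9](c1ccc(C2CCC2)cc1)=[CH2:4]`

Each of the two reactions drawn here, read from left to right, is a ring opening of an aziridine to an azomethine ylide.

The single change between the two structures lies on the benzene ring: the trifluoroacetyl member carries a trifluoroacetyl group where the cyclobutyl member carries a cyclobutyl group. The trifluoroacetyl group has a carbonyl carbon joined to the benzene ring and to a trifluoromethyl group. The cyclobutyl group is a four-membered carbon ring joined to the benzene ring through one of its carbons. Each reactant is an aziridine, with a three-membered ring of two carbons and one nitrogen. The ring atoms are C3, C4 and N9. C3 carries two cyano groups, C4 is a methylene carbon, and N9 carries the benzene ring. The changed group stands para to N9 on that benzene ring, so it sits on none of the reacting atoms and next to none of them: the benzene ring lies between it and N9. In both reactions C3-C4 breaks, and the three-membered ring opens. No bond forms between atoms that were unbonded. N9-C4 rises to a double bond. Each product is an azomethine ylide with an open chain of C4, N9 and C3, N9 standing in the middle. N9 bears a positive formal charge and C3 a negative formal charge. C3 keeps both cyano groups, and C4 is a terminal methylene.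

Every barrier below is an electronic energy in the gas phase; for either member a barrier is the height above the reactant at its lowest located minimum; a gap is called only where it is larger than 1.0 kcal/mol; both levels are asked on one set of geometries, optimised at B3LYP-D3(BJ)/def2-SVP.

At B3LYP-D3(BJ)/def2-SVP the barrier is 25.1 kcal/mol for the trifluoroacetyl member and 24.1 kcal/mol for the cyclobutyl member: 1.0 kcal/mol apart, and so too close to call.

At ωB97M-V/def2-TZVP the calculation gives 33.5 kcal/mol for the trifluoroacetyl member and 32.1 kcal/mol for the cyclobutyl member; between the two lies a gap of 1.4 kcal/mol, the cyclobutyl member being the lower.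

The trifluoroacetyl member's barrier moves by +8.4 kcal/mol from B3LYP-D3(BJ)/def2-SVP to ωB97M-V/def2-TZVP, the cyclobutyl member's by +8.0 kcal/mol; the cyclobutyl member's barrier less the trifluoroacetyl member's makes a gap of -1.0 kcal/mol before the change and of -1.4 kcal/mol after, a move of 0.4 kcal/mol.

Among 90 counted pairs that 50 reactions of the class form, a single barrier moves by a median of 8.2 kcal/mol, the gap of a pair by a median of 0.2 kcal/mol, signs left aside; eight of ten gaps keep within 0.3 kcal/mol; the order that is called at B3LYP-D3(BJ)/def2-SVP, in 16 pairs, stands at ωB97M-V/def2-TZVP in 16, is turned round in none and is too close to call in none; this pair is one of those counted.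

Should a further pair of this class come up, the gap at B3LYP-D3(BJ)/def2-SVP carries over to ωB97M-V/def2-TZVP as it is, within 0.3 kcal/mol in eight cases of ten; a barrier by itself moves by 8.2 kcal/mol in the median, at least twice as far as a gap (0.2 kcal/mol); these numbers leave aside how near either level comes to the truth.

This pair's gap moves by 0.4 kcal/mol, beyond the 0.3 kcal/mol that eight of ten keep; the order of the two is too close to call at B3LYP-D3(BJ)/def2-SVP and called at ωB97M-V/def2-TZVP, with the cyclobutyl member the lower.

How often such an estimate holds was counted on some computed cases of the class; for further cases it may hold less often.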